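The bonds to be made and broken are read from `C[C:7](N[C@H:8](O)[CH:9]=O)=[O:6]>>C[C@:7]1([O:6][CH:9]=O)N[C@@H:8]1O`: C8-C7 and C9-O6 form and C8-C9 breaks. In this step a carbon-carbon bond forms, a carbon-oxygen bond forms, a carbon-carbon bond breaks and a carbon-oxygen double bond becomes a single bond; the steps of its class, steps that start from one molecule, taken from two public data sets and computed anew, all share this pattern of bonds between the same elements. The class takes in which changing bonds share an atom and leaves out all else in a structure; in size the members go up to 10 non-hydrogen atoms. The reactant is an open-chain secondary amide. Its carbonyl carbon C7 bears a methyl group, the carbonyl oxygen O6 and the amide nitrogen. That nitrogen bears a hydrogen and links C7 to C8. C8 is a stereocentre carrying a hydrogen, a hydroxyl group and the formyl carbon C9, which bears a hydrogen and its own carbonyl oxygen. The bond that breaks joins the neighbouring carbons C8 and C9, and each of the two bonds that form ends on one of them. C7 and O6, the two atoms of the amide carbonyl, are the other ends. At the saddle point C7, C8, C9 and O6 make up the ring of four reacting atoms. New in the product is a three-membered ring of C7, the nitrogen and C8. C7-O6 drops to a single bond, and C7 is a stereocentre in that ring, carrying the methyl group and O6. O6 links C7 to C9, and with its hydrogen and carbonyl oxygen C9 completes a formate ester group. On geometries from B3LYP-D3(BJ)/def2-SVP throughout: electronic energies in the gas phase, with barriers from the minimum at the reactant end of the path. The barrier of this step: 87.4 kcal/mol at B3LYP-D3(BJ)/def2-SVP; 86.0 kcal/mol at ωB97M-V/def2-TZVP; the move, -1.4 kcal/mol. For that change the class's median is -0.3 kcal/mol over 119 steps computed alike; eight of ten lie between -3.0 kcal/mol and +3.2 kcal/mol; this step lies inside that span. The class's median move is small, -0.3 kcal/mol, so it is the allowance that counts; what carries over to a next step computed alike is the barrier at B3LYP-D3(BJ)/def2-SVP plus the class's median, with an allowance of 3.5 kcal/mol, as an estimate of the barrier at ωB97M-V/def2-TZVP: of the steps counted, eight of ten or more bear that out. Taken as it is, this step's barrier at B3LYP-D3(BJ)/def2-SVP misses the one at ωB97M-V/def2-TZVP by 1.4 kcal/mol; with the median added the sum reads 87.1 kcal/mol and misses by 1.1 kcal/mol: within the allowance. This step belongs to the 119 steps counted.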